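Let us draw both reactions on the board and simply read them. Here is the phenyl member, `[CH2:6]=[O+:2][O-:5].C[C:8](c1ccccc1)=[CH2:1]>>C[C@:8]1(c2ccccc2)[CH2:6][O:2][O:5][CH2:1]1`, and here is the methylthio member, `[CH2:6]=[O+:2][O-:5].CS[C:8](C)=[CH2:1]>>CS[C@@:8]1(C)[CH2:6][O:2][O:5][CH2:1]1`. On the left of each stands the same three-atom partner, `[CH2:6]=[O+:2][O-:5]`, with a formal plus on the middle oxygen O2, a formal minus on the terminal oxygen O5, and a methylene carbon, C6, at its other end. Opposite it stands an alkene with a bare methylene end, C1, and an inner carbon, C8, that carries a methyl group and the group we vary. Two bonds form, C6-C8 and O5-C1, and a ring closes. C6-O2 drops to a single bond, and C8-C1 drops to a single bond.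

Now the one change. In the phenyl member, C8 bears a phenyl group, bound through a ring carbon; in the methylthio member, it bears a methylthio group, bound through sulfur. The varied group sits directly on C8, an atom that gains a bond in this step. We have three questions on the board. What happens to the barrier? Does either new bond come further than the other at the transition state? What charge sits on C8?

What follows is electronic energy at ωB97M-V/def2-TZVP on geometries from B3LYP-D3(BJ)/def2-SVP in the gas phase wherever nothing else is named, with each barrier counted from the separated molecules. In the calculation, going from the phenyl member to the methylthio member raises the barrier in electronic energy above the separated molecules at ωB97M-V/def2-TZVP//B3LYP-D3(BJ)/def2-SVP in the gas phase by 3.7 kcal/mol, from -2.8 kcal/mol to 0.9 kcal/mol.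

We look next at each transition state in turn. By bond order is meant the Wiberg bond order in the IAO basis, by charge the IAO charge, at B3LYP-D3(BJ)/def2-SVP. We begin at C8, where the change was made, and ask how C6-C8 stands against O5-C1 at the methylene end. O5-C1 and C6-C8 are about equally far along at the transition state of the phenyl member, and at the transition state of the methylthio member, C6-C8 and O5-C1 are about equally far along. How far have the two bonds come? Here the two forming bonds have made 20% of their change in bond order on average at the transition state of the phenyl member, while the two forming bonds have made 25% of their change in bond order on average at the transition state of the methylthio member. The transition state is early in both members.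

Back to the atom that carries the group, and to its charge. The charge on C8 at the transition state of the phenyl member, -0.01 e, is more positive than that at the transition state of the methylthio member, -0.11 e. The methylene end of the alkene has -0.21 e on C1 at the transition state of the phenyl member, beside -0.23 e on C1 at the transition state of the methylthio member. For the remaining atoms of the new bonds, and for how evenly the bonds change, the two members are about the same in the charge on C6, the charge on O5 and the synchronicity, all at the transition state.

Where does each step end? The phenyl member comes to a reaction energy for the phenyl member of -67.5 kcal/mol in electronic energy between the separate, relaxed molecules of the two sides at ωB97M-V/def2-TZVP//B3LYP-D3(BJ)/def2-SVP in the gas phase. The methylthio member comes to a reaction energy for the methylthio member of -66.5 kcal/mol in electronic energy between the separate, relaxed molecules of the two sides at ωB97M-V/def2-TZVP//B3LYP-D3(BJ)/def2-SVP in the gas phase.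

One last pair of barriers belongs on the board: the barrier in electronic energy above the separated molecules at B3LYP-D3(BJ)/def2-SVP in the gas phase for the phenyl member, -6.3 kcal/mol, is lower than that for the methylthio member, -3.1 kcal/mol.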